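`CC(C)(C)[S@@:8](=[O:5])[S:6][CH2:1]c1c(F)c(F)c(F)c(F)c1F`

Notes on this one, starting from the groups at the reacting atoms. A tert-butyl group sits on S8, and a pentafluorophenyl ring sits on C1, with fluorine on both ring carbons next to the point of attachment. The reaction: `CC(C)(C)[S@@:8](=[O:5])[S:6][CH2:1]c1c(F)c(F)c(F)c(F)c1F>>CC(C)(C)[S:8][OH:5].Fc1c(F)c(F)c([CH:1]=[S:6])c(F)c1F`. As drawn, from left to right, this step is a syn elimination of a thiosulfinate over five centres, giving a thiocarbonyl compound and a sulfenic acid.

Left side: a single molecule, `CC(C)(C)[S@@:8](=[O:5])[S:6][CH2:1]c1c(F)c(F)c(F)c(F)c1F`, with an open chain running from the sulfinyl sulfur S8 through S6 to the methylene carbon C1. S8 is drawn with a double bond to O5, and the drawing marks a fixed configuration at S8. H1 is one of the two hydrogens on C1. Right side: two molecules, the sulfenic acid `CC(C)(C)[S:8][OH:5]` and the thiocarbonyl compound `Fc1c(F)c(F)c(C=S)c(F)c1F`. The configuration mark on S8 is gone on this side.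

One bond is new on the product side: H1-O5 forms, and H1 now sits on oxygen. Two bonds are gone: H1-C1 breaks, which takes H1 off carbon, and S6-S8 breaks, which parts the sulfur pair and leaves one sulfur in each product. C1-S6 rises to a double bond. S8-O5 drops to a single bond. At the transition state the reacting atoms H1, C1, S6, S8 and O5 form a ring of five atoms.

Throughout this class one molecule becomes two; for both reaction energies the reactant side's energy is taken off the product side's: a difference between the separate, relaxed molecules of the two sides; the geometries, the harmonic frequencies and the energies all come from one level, B3LYP-D3(BJ)/def2-SVP in the gas phase. The correction of this step is -1.7 kcal/mol: its reaction energy is 18.8 kcal/mol in electronic energy and 17.1 kcal/mol with zero-point energy. Every vibration keeps some energy even at absolute zero, its zero-point energy; where one molecule splits, some of its vibrations turn into translation and rotation of the two parts, which takes from the product side's zero-point energy. Across all classes, over 8,144 computed steps in which one molecule becomes two (none larger than 24 non-hydrogen atoms), -3.8 kcal/mol is the median correction, and from -5.0 kcal/mol to -2.4 kcal/mol lie four in five; for any such step of a class not counted here: take 3.8 kcal/mol off its electronic reaction energy; margin 1.4 kcal/mol. Set apart as this class, 83 counted steps show a median correction of -2.5 kcal/mol, with -2.8 kcal/mol to -2.0 kcal/mol for four in five; this step lies over that range. On a further step of the class the estimate of the reaction energy with zero-point energy is its electronic reaction energy less 2.5 kcal/mol, give or take 0.5 kcal/mol, that range's farthest reach from its median; a margin here is on the correction alone, not on the reaction energy's own accuracy. On this step the coarser rule gives 15.0 kcal/mol against 17.1 kcal/mol computed: 2.1 kcal/mol apart, outside the coarser rule's margin of 1.4 kcal/mol. The class's rule yields 18.8 kcal/mol less 2.5 kcal/mol, that is 16.3 kcal/mol, and leaves 0.8 kcal/mol to the computed 17.1 kcal/mol: outside the class's margin of 0.5 kcal/mol; the nearer estimate is the class's.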